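Take `FC(F)(F)[C:1]#[N+:7][N-:9]c1ccccc1.[CH2:3]=[O:2]>>FC(F)(F)[C:1]1=[N:7][N:9](c2ccccc2)[CH2:3][O:2]1` and name the bonds to be made and broken: C1-O2 and N9-C3 are the two new ones. As drawn, from left to right, this step is a 1,3-dipolar cycloaddition of a nitrile imine to a carbonyl group.

What are you looking at on the left? One molecule is a chain of three atoms, C1, N7 and N9. C1 carries the trifluoromethyl group and is drawn with a triple bond to N7; N7 bears a formal plus charge, N9 bears a formal minus charge, and N9 also carries the phenyl ring. The other molecule, `[CH2:3]=[O:2]`, is formaldehyde: C3 carries two hydrogens and is double-bonded to O2, which has no other partner.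

And on the right? You see one molecule, `FC(F)(F)[C:1]1=[N:7][N:9](c2ccccc2)[CH2:3][O:2]1`, with a ring of five atoms: one oxygen, two nitrogens and two carbons. Read round it and you meet C1, N7, N9, C3 and O2, and then C1 again.

Which bond has to break? None, as drawn: what changes among the old bonds is their multiplicity. O2-C3 drops to a single bond. C1-N7 is a triple bond on the left and a double bond on the right.

Where have the charges gone? The product is drawn with no formal charge at all. N9 now has three single bonds, to N7, to the phenyl ring and to C3. C3 now carries an oxygen, a nitrogen and its two hydrogens. O2 now links C1 and C3.

Reaction energies are differences between the separate, relaxed molecules of the two sides; both levels are run on one set of geometries, from B3LYP-D3(BJ)/def2-SVP; the energies are electronic, in the gas phase. For this step the calculation gives a reaction energy of -60.0 kcal/mol at M06-2X/def2-TZVP and of -60.9 kcal/mol at ωB97M-V/def2-TZVP; that is a shift of -0.9 kcal/mol. Among the 67 steps counted for this class, the shift has a median of -2.0 kcal/mol, eight of ten from -2.9 kcal/mol to -1.3 kcal/mol; this step, one of those counted, lies over that span. Given a further step of the class, the estimate of the reaction energy at ωB97M-V/def2-TZVP is the value at M06-2X/def2-TZVP less 2.0 kcal/mol; 0.9 kcal/mol is the margin, that span's farthest reach from its median; that margin is on the change of level alone. For this step the rule yields -60.0 kcal/mol less 2.0 kcal/mol, that is -62.0 kcal/mol; the value computed at ωB97M-V/def2-TZVP is -60.9 kcal/mol, 1.1 kcal/mol away, outside the margin.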